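Question: for the ring contraction `CC1N[C:4](=O)[N:5](C)[N:7]=[CH:2]1>>CC1N[C:4](=O)[CH:2]1/[N:7]=[N:5]/C`, what would one forecast from the structures alone for the barrier, for the two partial bonds and for the position of the transition state, and what does the calculation give?

On seeing the structures, the forecaster thought of an acyl shift, in which the carbonyl carbon would wander from one end of a three-atom unit to the other. The drawn structures say this much. In the reactant `CC1[CH:2]=[N:7][N:5](C)[C:4](=O)N1` the carbonyl carbon C4 is bonded to N5, which carries a methyl group and is joined to N7, and N7 is doubly bonded to C2. In the product `C/[N:5]=[N:7]/[CH:2]1[C:4](=O)NC1C` the bond C4-C2 forms and N5-C4 breaks. A six-membered ring thereby becomes a four-membered lactam, with the two nitrogen atoms left outside it as an azo group.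

The forecaster reasoned that a shift of this kind would have no easy allowed route. It pictured the migrating carbon bridging N5 and C2 in a tight cyclic arrangement, and it thought that the remaining ring atoms would be forced toward the geometry of the product. The forecaster judged that the product would lie above the reactant, since the amide stabilisation and the conjugation of the hydrazone with the carbonyl group would be given up. The carbonyl oxygen was expected to help the bridging carbon somewhat, but the forecaster thought that this would not make the shift facile. The barrier was therefore expected to stand above typical pericyclic values. For the geometry, the forecaster expected a transition state that looks like the product. The forecaster reasoned that the new carbon-carbon contact would be stretched beyond a normal single bond yet clearly bonding. It expected the breaking bond to be the slightly shorter of the two, since the amide bond was thought to be reluctant to give way until the new bond had gained substance.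

Now the calculation, geometry at the start. The reacting atoms C4, N5, N7 and C2 form a ring of four atoms at the saddle point, and the path has a single stage. The optimised saddle point has C4-C2 measuring 2.08 Å at the transition state, a bond that ends as C4-C2 measuring 1.56 Å at the product end of the path. On this distance, the blind forecast of 2.05 Å for C4-C2 at the transition state is 0.03 Å shorter than the calculated value and counts as a hit. The amide bond starts as N5-C4 measuring 1.40 Å at the reactant end of the path and is found as N5-C4 measuring 1.89 Å at the transition state. The forecast of 1.95 Å for N5-C4 is 0.06 Å longer than the calculated value and counts as a hit.

The next matter is the height of the climb. By convention, energies are given in electronic energy at ωB97M-V/def2-TZVP//B3LYP-D3(BJ)/def2-SVP in the gas phase, unless something else is named, and a barrier is counted from the minimum at the reactant end of the path. The two ends of the path are separated by a 32.1 kcal/mol reaction energy in electronic energy between the minima at the two ends of the path at ωB97M-V/def2-TZVP//B3LYP-D3(BJ)/def2-SVP in the gas phase. The shift itself has a barrier of 79.5 kcal/mol in electronic energy above the minimum at the reactant end of the path at ωB97M-V/def2-TZVP//B3LYP-D3(BJ)/def2-SVP in the gas phase. As to that energy, the blind forecast of 52.0 kcal/mol for the barrier in electronic energy above the minimum at the reactant end of the path at ωB97M-V/def2-TZVP//B3LYP-D3(BJ)/def2-SVP in the gas phase lies 27.5 kcal/mol under the calculated value.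

What remains is where the saddle point sits along the change of bonding. For the quantities used here, charges are IAO charges and bond orders are Wiberg bond orders in the IAO basis, at B3LYP-D3(BJ)/def2-SVP. The bridging carbon is tied to its two partners by a bond order of 0.40 for C4-C2 at the transition state and a bond order of 0.44 for N5-C4. The other two sides of the four-atom ring show a bond order of 1.68 for N5-N7 and a bond order of 1.21 for C2-N7. Counted as progress, C4-C2 has made 44% of its change in bond order, and N5-C4 has made 59% of its change in bond order. For the pair, the two forming and breaking bonds have made 52% of their change in bond order on average. Regarding the position, the blind forecast that the transition state would be late does not hold: the transition state is central.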